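`[BH3-:7][NH3+:4].Fc1cccc([CH:6]=[O:5])c1>>[BH2:7][NH2:4].Fc1cccc([CH2:6][OH:5])c1`

`[BH3-:7][NH3+:4].C[Si](C)(C)C[CH:6]=[O:5]>>[BH2:7][NH2:4].C[Si](C)(C)C[CH2:6][OH:5]`

One class holds both reactions shown: taken from left to right as drawn, either one is a transfer of two hydrogens from an amine borane to a carbonyl group.

One group changes between the two: C6 carries a 3-fluorophenyl group in the 3-fluorophenyl member and a (trimethylsilyl)methyl group in the (trimethylsilyl)methyl member. Left-hand side of each reaction: ammonia borane, with a formal minus charge on B7 and a formal plus charge on N4, and an aldehyde whose carbonyl group joins C6 and O5. Right-hand side: aminoborane, with those formal charges gone, and a primary alcohol. Same bond changes in both members. New on the right are H4-O5 and H7-C6; H4-N4 and B7-H7 are gone. C6-O5 drops to a single bond. The changed group is bonded directly to C6 on both sides of each reaction, and C6 is an atom whose bonds change. In the 3-fluorophenyl member, a ring carbon is the atom attached to C6, and the fluorine stands meta to that ring carbon, further off. In the (trimethylsilyl)methyl member, a methylene carbon is the atom attached to C6, and the silicon with its three methyl groups is bonded to that methylene, also further off.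

At neither level is a structure relaxed again: reactants and products stand as optimised at B3LYP-D3(BJ)/def2-SVP; lower means more negative or less positive, and a lower member is named only where the two differ by more than 1.0 kcal/mol; neither the kind of energy nor the medium changes: each number is an electronic reaction energy in the gas phase; for both members the reaction energy is taken between the separate, relaxed molecules of the two sides, right-hand side less left-hand side.

At B3LYP-D3(BJ)/def2-SVP, -18.4 kcal/mol is computed as the reaction energy of the 3-fluorophenyl member, -19.0 kcal/mol as that of the (trimethylsilyl)methyl member; the two differ by 0.6 kcal/mol: too close to call.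

At ωB97M-V/def2-TZVP the reaction energy of the 3-fluorophenyl member is -21.3 kcal/mol and that of the (trimethylsilyl)methyl member -19.9 kcal/mol: a difference of 1.4 kcal/mol, and the 3-fluorophenyl member lies lower.

The (trimethylsilyl)methyl member's reaction energy less the 3-fluorophenyl member's equals the energy of an exchange on paper, in which the (trimethylsilyl)methyl member's reaction runs forwards and the 3-fluorophenyl member's backwards.

The 3-fluorophenyl member's reaction energy shifts by -2.9 kcal/mol between B3LYP-D3(BJ)/def2-SVP and ωB97M-V/def2-TZVP; the (trimethylsilyl)methyl member's shifts by -0.9 kcal/mol; with its sign, the difference is -0.6 kcal/mol before and +1.4 kcal/mol after the change, 2.0 kcal/mol apart.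

For 271 counted pairs from 249 reactions of the class, a reaction energy shifts by 1.7 kcal/mol in the median, a difference by 0.5 kcal/mol (sizes only); eight in ten differences change by 1.3 kcal/mol at most; a lower member is named at B3LYP-D3(BJ)/def2-SVP in 198 pairs; at ωB97M-V/def2-TZVP that member stays lower in 183, gives way in none, and the call is too close in 15; the pairs counted for the class include this pair.

For one more pair from the class, take the difference as it stands at B3LYP-D3(BJ)/def2-SVP and use that value at ωB97M-V/def2-TZVP: eight pairs out of ten stay within 1.3 kcal/mol; the ranking is kept in 183 of 198 ranked pairs; one reaction energy alone shifts by 1.7 kcal/mol in the median, at least double the 0.5 kcal/mol of a difference; the 1.3 kcal/mol reflects how the differences scatter, not how accurate either level is.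

This pair's own difference changes by 2.0 kcal/mol between the two settings, outside the rule's 1.3 kcal/mol; the call is too close at B3LYP-D3(BJ)/def2-SVP; at ωB97M-V/def2-TZVP the lower reaction energy belongs to the 3-fluorophenyl member.

How often such an estimate holds was counted on some computed cases of the class; for further cases it may hold less often.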